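The frontier orbitals are the place to begin for the step `Clc1cccc([C:1]#[CH:5])c1.C[S:6][OH:7]>>C[S@:6]([C:1](c1cccc(Cl)c1)=[CH2:5])=[O:7]`. Partner A is `[CH:5]#[C:1]c1cccc(Cl)c1`, which bears C1 and C5, and partner B is `C[S:6][OH:7]`, which bears H7, S6 and O7. Partner A has the HOMO of partner A at -6.7 eV at B3LYP-D3(BJ)/def2-SVP and the LUMO of partner A at -1.4 eV at B3LYP-D3(BJ)/def2-SVP. Partner B has the HOMO of partner B at -6.1 eV at B3LYP-D3(BJ)/def2-SVP and the LUMO of partner B at -0.1 eV at B3LYP-D3(BJ)/def2-SVP. Which occupied orbital stands closer to the empty orbital of the other molecule? The gap from the HOMO of partner A to the LUMO of partner B at B3LYP-D3(BJ)/def2-SVP, 6.7 eV, is larger than the gap from the HOMO of partner B to the LUMO of partner A at B3LYP-D3(BJ)/def2-SVP, 4.7 eV. The step drawn here, read from left to right, is a syn addition of a sulfenic acid to an alkyne over five centres, giving the vinyl sulfoxide.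

The drawing shows what has to change. In partner A, a triple bond joins C1 and C5; C1 bears the chlorophenyl ring and C5 bears a hydrogen. In partner B, S6 bears a methyl group and O7, and O7 bears H7. H7 moves from O7 to the terminal carbon, so O7-H7 breaks and C5-H7 forms. S6 attaches to the ring-bearing carbon, so C1-S6 forms as well. Two bonds form and one breaks, and the drawn link between C1 and C5 goes from triple to double, while that between S6 and O7 goes from single to double. Several questions are open. Does an intermediate lie between the two ends of the path? How far has each bond come at the saddle point? Which partner gives up charge?

In the calculation, the path has a single stage. The saddle point has a single imaginary frequency of 809i cm-1, and its structure shows 1.46 Å for C5-H7 and 2.39 Å for C1-S6 and 1.15 Å for O7-H7 at the transition state. The ends of the path supply the reference values: O7-H7 measuring 0.97 Å at the reactant end of the path, C5-H7 measuring 1.09 Å at the product end of the path and C1-S6 measuring 1.84 Å.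

To say how far each bond has come, a measure is needed: by bond order is meant the Wiberg bond order in the IAO basis, by charge the IAO charge, at B3LYP-D3(BJ)/def2-SVP. C5-H7 stands at 37% of its change in bond order at the transition state, C1-S6 stands at 43% of its change in bond order and O7-H7 stands at 38% of its change in bond order. On average the three forming and breaking bonds stand at 39% of their change in bond order, and the transition state is early. The two bonds to H7 deserve a separate look: O7-H7 and C5-H7 are about equally far along at the transition state, and along the path O7-H7 and C5-H7 change together. Which atoms carry the motion across the saddle point? C5-H7 makes up 55% of the stretching of the three forming and breaking bonds in the imaginary mode, O7-H7 makes up 43% of the stretching of the three forming and breaking bonds in the imaginary mode and C1-S6 makes up 1% of the stretching of the three forming and breaking bonds in the imaginary mode.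

The direction of charge flow comes next. Partner B has given up 0.18 e of charge at the transition state, and partner A has taken up 0.18 e of charge at the transition state. S6 carries 0.32 e on S6 at the reactant end of the path and 0.61 e on S6 at the transition state. C5 carries -0.22 e on C5 at the reactant end of the path and -0.34 e on C5 at the transition state.

What remains is the energy of the step. Unless something else is named, barriers are counted from the complex of the two partners and given in electronic energy, in the gas phase, at ωB97M-V/def2-TZVP//B3LYP-D3(BJ)/def2-SVP. What does it cost to bend each partner into its saddle-point shape? The electronic distortion energy of partner A at B3LYP-D3(BJ)/def2-SVP in the gas phase, 18.8 kcal/mol, and that of partner B, 17.8 kcal/mol, are about the same. Set against this cost stands an electronic interaction energy of -30.4 kcal/mol between the two distorted partners at the transition state at B3LYP-D3(BJ)/def2-SVP in the gas phase. How high is the pass itself? The calculation places the step at a barrier of 19.1 kcal/mol above the complex of the two partners, in electronic energy at ωB97M-V/def2-TZVP//B3LYP-D3(BJ)/def2-SVP in the gas phase. Where does the step end? The path closes with a reaction energy that comes to -24.8 kcal/mol between the minima at the two ends of the path, in electronic energy at ωB97M-V/def2-TZVP//B3LYP-D3(BJ)/def2-SVP in the gas phase.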